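Student: This step has two molecules on its left side and one on its right; how far is its reaction energy corrected, and which way?

Tutor: Start from the drawing: `[CH2:1]=[CH:7][CH:5]=[O:2].C1CO[CH:4]=[CH:3]C1>>C1CO[C@@H:4]2[O:2][CH:5]=[CH:7][CH2:1][C@@H:3]2C1`. As drawn, from left to right, this step is a hetero-Diels-Alder reaction of a heterodiene with an alkene.

On the left stands acrolein, `[CH2:1]=[CH:7][CH:5]=[O:2]`. Its aldehyde group carries the oxygen O2 on C5, and C5 is joined through C7 to the methylene end C1. The partner, `[CH:3]1=[CH:4]OCCC1`, is a dihydropyran: a six-membered ring with one ring oxygen and one carbon-carbon double bond, C3-C4. The ring oxygen sits directly on C4, a ring methylene group sits on C3, and each of these two alkene carbons carries one hydrogen.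

On the right stands one molecule, `[CH:7]1=[CH:5][O:2][C@H:4]2OCCC[C@H:3]2[CH2:1]1`, with two six-membered rings that share the C3-C4 bond. Two bonds are new. C1-C3 forms between the methylene end of acrolein and the alkene carbon that bears the ring methylene group. O2-C4 forms between the aldehyde oxygen and the alkene carbon that bears the ring oxygen. C4 now holds two oxygens, O2 and the ring oxygen, and C3 and C4 are both stereocentres as drawn. Three drawn double bonds are gone: C1-C7 drops to a single bond, C5-O2 drops to a single bond, and C3-C4 drops to a single bond. C7-C5 rises to a double bond, the one double bond of the product.

The geometries, the harmonic frequencies and the energies all come from one level, B3LYP-D3(BJ)/def2-SVP in the gas phase; throughout this class two molecules become one; both reaction energies are differences between the separate, relaxed molecules of the two sides, product side less reactant side; 298.15 K, every species an ideal gas at 1 atm. A correction of +19.5 kcal/mol leads from this step's reaction energy of -33.6 kcal/mol in electronic energy to -14.1 kcal/mol in free energy. The entropy term alone comes to +15.5 kcal/mol: the product is one molecule where two moved and turned freely, and that motion is now vibration; zero-point energy and thermal enthalpy make up the other +4.0 kcal/mol of the correction. Over all 22,021 computed steps in which two molecules become one, whatever their class, none larger than 28 non-hydrogen atoms, the corrections centre on a median of +18.1 kcal/mol, with four in five between +16.1 kcal/mol and +19.7 kcal/mol; for a step whose class is not counted, that gives: electronic reaction energy plus 18.1 kcal/mol, margin 2.0 kcal/mol. The margin is too narrow for some kinds of joining, though, whose correction is only about 15 kcal/mol. +19.1 kcal/mol is the median correction of 174 counted steps of this one class; four in five of them lie from +18.3 kcal/mol to +19.8 kcal/mol; this step's own correction lies inside that range. For a further step of the class: add 19.1 kcal/mol to its electronic reaction energy to obtain the one in free energy; margin 0.8 kcal/mol, that range's farthest reach from its median; the two margins come from how far the corrections scatter; the error of the level itself is in neither. This step by the coarser rule: -15.5 kcal/mol, against -14.1 kcal/mol from the calculation, a gap of 1.4 kcal/mol, inside that rule's margin of 2.0 kcal/mol. With the class's median instead, -33.6 kcal/mol plus 19.1 kcal/mol makes -14.5 kcal/mol, 0.4 kcal/mol away from the computed -14.1 kcal/mol, inside the class's margin of 0.8 kcal/mol; here the class's rule comes nearer.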